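Question: how high is the barrier for closing `CC(C)=C/C(N)=C/N` to `CC1(C)C=C(N)C1N`, how long is the new bond at the saddle point, and where on the path does the transition state lie?

The forecaster could see the two drawn structures, the list of bonds that change, and the method that was to be applied; it could see no energy, no distance and no bond order. With labels the reaction is `C[C:4](C)=[CH:2]/[C:1](N)=[CH:7]/N>>C[C:4]1(C)[CH:2]=[C:1](N)[CH:7]1N`. The open chain runs from C4 over C2 and C1 to C7. C4 carries two methyl groups, C1 and C7 carry one amino group each. The new bond C4-C7 forms and closes a ring of four atoms. In the drawn structures C1-C7 drops to a single bond, C4-C2 drops to a single bond, and C1-C2 rises to a double bond.

The forecaster reasoned that this is an electrocyclic closure through one cyclic transition state. It reasoned that the product gives up a delocalized chain for a small ring, so the step should cost energy in the forward direction. The barrier was expected to contain both the cost of twisting the two ends and the cost of the small ring itself. The forecaster thought that the amino groups would loosen the terminal double bonds and take something off the barrier. It reasoned that the two methyl groups on C4 would push the ends toward each other (a mistake, since they sit on one of those ends and hinder the approach of the other), and that the quaternary ring carbon would give part of that supposed gain back. From a step that costs energy the forecaster inferred that the transition state should look like the product, and that the new bond should already be fairly short there.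

Now the calculation, geometry first. The saddle point has a single imaginary frequency of 365i cm-1, and it shows a C4-C7 distance of 2.21 Å at the transition state. In the closed ring the calculation gives a C4-C7 distance of 1.60 Å at the product end of the path. On the way the bonds are described: charges are IAO charges and bond orders are Wiberg bond orders in the IAO basis, at B3LYP-D3(BJ)/def2-SVP. The ring at the saddle point contains C4-C7 with a bond order of 0.46 at the transition state and C1-C2 with a bond order of 1.50. The two former double bonds appear as C1-C7 with a bond order of 1.23 and C4-C2 with a bond order of 1.29. By this count, C4-C7 has covered 46% of the way to its product bond order. As for the course of the changes, along the path the bonds change in one stage. The charges on the two ends are 0.01 e on C4 at the transition state and -0.06 e on C7.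

For the energies a convention is needed: the level is ωB97M-V/def2-TZVP//B3LYP-D3(BJ)/def2-SVP in the gas phase and the energies are given in electronic energy, unless something else is named; a barrier is counted from the minimum at the reactant end of the path. The calculation gives a barrier of 36.8 kcal/mol in electronic energy above the minimum at the reactant end of the path at ωB97M-V/def2-TZVP//B3LYP-D3(BJ)/def2-SVP in the gas phase. Across the methods, the same saddle point gives a barrier in electronic energy above the minimum at the reactant end of the path in the gas phase of 35.2 kcal/mol at B3LYP-D3(BJ)/def2-SVP, 38.1 kcal/mol at M06-2X/def2-TZVP and 36.8 kcal/mol at ωB97M-V/def2-TZVP. For the whole step the calculation gives a reaction energy of 6.4 kcal/mol in electronic energy between the minima at the two ends of the path at ωB97M-V/def2-TZVP//B3LYP-D3(BJ)/def2-SVP in the gas phase.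

The verdicts come item by item. On the barrier: the blind forecast of 38.0 kcal/mol for the barrier in electronic energy above the minimum at the reactant end of the path at ωB97M-V/def2-TZVP//B3LYP-D3(BJ)/def2-SVP in the gas phase came out 1.2 kcal/mol too high, which counts as a hit. On the length of the new bond: the blind forecast of 2.15 Å for C4-C7 at the transition state came out 0.06 Å too short, which counts as a hit. On the position of the transition state: the blind forecast that the transition state would be late does not hold: this is a central transition state.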